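`C1C[N+:4]([O-:5])=[CH:1]C1.C[N:7]=[C:3]=O`

Both reactions start from the same cyclic molecule, `C1C[N+:4]([O-:5])=[CH:1]C1`, and both join it to a molecule with the same reactive core, a carbon held by double bonds between a nitrogen and an oxygen. What changes is the group on N7: a methyl group in `C[N:7]=[C:3]=O`, an acetyl group in `CC(=O)[N:7]=[C:3]=O`. Drawn with labels, the methyl reaction is `C1C[N+:4]([O-:5])=[CH:1]C1.C[N:7]=[C:3]=O>>C[N:7]1[C@H:1]2CCC[N:4]2[O:5][C:3]1=O` and the acetyl reaction is `C1C[N+:4]([O-:5])=[CH:1]C1.CC(=O)[N:7]=[C:3]=O>>CC(=O)[N:7]1[C@@H:1]2CCC[N:4]2[O:5][C:3]1=O`.

Reading the drawings, C1-N7 forms and O5-C3 forms, and a new five-membered ring closes through C1, N4, O5, C3 and N7. C1-N4 drops to a single bond, and N7-C3 drops to a single bond. The changed group stands directly on N7, an atom that gains a bond, and one atom away from C3, which gains the other. What does swapping that one group do to the barrier? At the transition state, does the swap show at the bond on N7, at the bond on C3, or at both? And where does each reaction end up?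

A note for the energies to come: unless the sentence names something else, read every energy as electronic energy at ωB97M-V/def2-TZVP on geometries from B3LYP-D3(BJ)/def2-SVP in the gas phase and every barrier as measured from the separated molecules. In the calculation, from the methyl member to the acetyl member the barrier in electronic energy above the separated molecules at ωB97M-V/def2-TZVP//B3LYP-D3(BJ)/def2-SVP in the gas phase goes down by 7.8 kcal/mol, from 8.5 kcal/mol to 0.7 kcal/mol.

Now to the bonds at each transition state; by bond order is meant the Wiberg bond order in the IAO basis, at B3LYP-D3(BJ)/def2-SVP. N7 carries the changed group. The bond to ask about now is C1-N7, the new link at that atom. The share of its change in bond order that C1-N7 has made at the transition state of the methyl member, 19%, is larger than that at the transition state of the acetyl member, 13%. How far has O5-C3 come, with C3 one atom away from the group? The share of its change in bond order that O5-C3 has made at the transition state of the methyl member, 56%, and that at the transition state of the acetyl member, 51%, are about the same.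

Inside each transition state, which of the two new bonds has the head start? At the transition state of the methyl member, O5-C3 is further along than C1-N7, and at the transition state of the acetyl member, C1-N7 is less advanced than O5-C3. How far has the ring closure come overall? On average the two forming bonds stand at 37% of their change in bond order at the transition state of the methyl member, and on average the two forming bonds stand at 32% of their change in bond order at the transition state of the acetyl member. On the position along the path, the transition state is early in both members. How evenly do the two new bonds change in each member? The synchronicity at the transition state of the methyl member, 0.51, is larger than that at the transition state of the acetyl member, 0.41.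

The step ends in `CN1C(=O)ON2CCC[C@@H]21` for the methyl member and in `CC(=O)N1C(=O)ON2CCC[C@H]21` for the acetyl member. For the energy of that whole change, the reaction energy in electronic energy between the separate, relaxed molecules of the two sides at ωB97M-V/def2-TZVP//B3LYP-D3(BJ)/def2-SVP in the gas phase for the acetyl member, -39.4 kcal/mol, is lower than that for the methyl member, -36.4 kcal/mol. As a second look at the two barriers, the barrier in electronic energy above the separated molecules at B3LYP-D3(BJ)/def2-SVP in the gas phase for the methyl member, 9.1 kcal/mol, is higher than that for the acetyl member, 0.1 kcal/mol.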